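Two bonds to make and nothing to break outright in `CC(C)/[CH:5]=[S+:1]/[O-:4].CCO[C:6](C)=[CH2:3]>>CCO[C@:6]1(C)[C@H:5](C(C)C)[S:1][O:4][CH2:3]1`: C5-C6 forms and O4-C3 forms, while C5-S1 drops to a single bond and C6-C3 drops to a single bond. S1-O4 is a single bond in both drawings. What differs at that pair is the formal charge: S1 bears the plus and O4 the minus on the reactant side, and both are neutral in the product.

Note to self: go through the partners one at a time. The sulfine `CC(C)/[CH:5]=[S+:1]/[O-:4]` has C5 as its carbon end. C5 carries one hydrogen and the isopropyl group and is double-bonded to S1, and S1 carries O4. The three atoms C5, S1 and O4 in a row are the unit that this partner gives to the new ring. The enol ether `CCO[C:6](C)=[CH2:3]` gives two atoms: C6, which carries the methyl group and the ethoxy group, and C3, the methylene end, double-bonded to C6.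

Three atoms and two atoms make five, and the product `CCO[C@:6]1(C)[C@H:5](C(C)C)[S:1][O:4][CH2:3]1` has a ring of five atoms as drawn: C6, C5, S1, O4, C3 and back to C6. Mind the orientation: C5 ends up on C6, the carbon with the ethoxy group, and O4 ends up on C3, the methylene end. C6 now carries four groups: the ethoxy oxygen, the methyl group, C5 and C3. C5 keeps its hydrogen and its isopropyl group, and these two carbons are the stereocentres as drawn. S1 ends with two neighbours, C5 and O4. The ethoxy, methyl and isopropyl groups stand on no bond that changes.

At the saddle point between the partners and this product, the reacting atoms form a ring of five atoms, and the shape is exo. Endo and exo go by the alkene's methyl group here, and not by its ether group. How high does that saddle point lie?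

Each number in a solvent rests on single points at the gas-phase geometries, in electronic energy at B3LYP-D3(BJ)/def2-SVP, and is set against the gas phase; the barrier is counted from the complex of the two partners; up to 0.5 kcal/mol counts as about the same.

For this saddle point the calculation finds a barrier of 23.9 kcal/mol in the gas phase.

Acetonitrile raises the barrier by 1.2 kcal/mol in the conductor-like model and raises it by 0.9 kcal/mol in SMD.

Toluene raises the barrier by 0.6 kcal/mol in the conductor-like model and raises it by 0.5 kcal/mol in SMD: the second counts as about the same as in the gas phase.

Acetonitrile leaves the barrier 0.6 kcal/mol above where toluene leaves it, both in the conductor-like model.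

The charges are IAO charges.

The labelled atoms are S1, O4 and C5 of the sulfine and C6 and C3 of the enol ether; at them C5-C6 and O4-C3 form, C5-S1 and C6-C3 drop to single bonds, and S1-O4 stands single as drawn.

Signs aside, the labelled atoms bear 0.69 e less charge at the transition state than at the reactant end of the path.

Take 100 steps computed alike whose labelled atoms bear over 0.10 e less charge, signs aside, at the transition state: acetonitrile in the conductor-like model lowers the barrier in 31 of them, leaves it about the same in 35 and raises it in 34; this step is among the 34 with the higher barrier; in SMD acetonitrile raises this step's barrier. The def2-SVP basis is too small for the bonds of oxidised sulfur. B3LYP-D3(BJ)/def2-SVP puts this step's gas-phase barrier too low: on the same geometries ωB97M-V/def2-TZVP gives 33.5 kcal/mol.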